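Two bonds have to change in `CCC[C:4](=[S:5])[O:6][c:3]1ccccc1>>CCC[C:4]([S:5][c:3]1ccccc1)=[O:6]`: C3-S5 forms and C3-O6 breaks. C3 is the ring carbon that carries O6 on the left and S5 on the right, so the phenyl ring leaves one atom and ends on the other. As drawn, from left to right, this step is a 1,3 shift of an aryl group from oxygen to sulfur in O-aryl thiono compounds.

I look at the rest of the drawing. C4 carries the propyl chain on both sides. O6-C4 rises to a double bond. C4-S5 drops to a single bond. The six-membered ring is drawn alike on both sides.

Now I need energies. I have one saddle point and the minima on both sides, optimised at B3LYP-D3(BJ)/def2-SVP in the gas phase. Two other levels are single points on those structures: M06-2X/6-31G(d), then ωB97X-D/6-311+G(d,p). I keep that order throughout. Three questions stay open. How high is the barrier at each level? What reaction energy goes with it? How far does each single-point barrier stand from the barrier at the level of the optimisation?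

Unless something else is named, an energy here is an electronic energy at B3LYP-D3(BJ)/def2-SVP in the gas phase and a barrier is counted from the reactant at its lowest located minimum. I start where the structures came from. The calculation gives a barrier of 41.6 kcal/mol in electronic energy above the reactant at its lowest located minimum at B3LYP-D3(BJ)/def2-SVP in the gas phase. The first single point yields a barrier of 47.4 kcal/mol in electronic energy above the reactant at its lowest located minimum at M06-2X/6-31G(d)//B3LYP-D3(BJ)/def2-SVP in the gas phase. The second single point comes out as a barrier of 43.4 kcal/mol in electronic energy above the reactant at its lowest located minimum at ωB97X-D/6-311+G(d,p)//B3LYP-D3(BJ)/def2-SVP in the gas phase.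

I turn to the far end of the path, where the carbonyl sits at C4 and the phenyl ring sits on S5. Here I begin with a -11.0 kcal/mol reaction energy in electronic energy between the reactant and the product, each at its lowest located minimum at B3LYP-D3(BJ)/def2-SVP in the gas phase. The first single point yields a -9.2 kcal/mol reaction energy in electronic energy between the reactant and the product, each at its lowest located minimum at M06-2X/6-31G(d)//B3LYP-D3(BJ)/def2-SVP in the gas phase. The second single point comes out as a -12.6 kcal/mol reaction energy in electronic energy between the reactant and the product, each at its lowest located minimum at ωB97X-D/6-311+G(d,p)//B3LYP-D3(BJ)/def2-SVP in the gas phase.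

That leaves the third question, and I take the barriers again in the same order. From B3LYP-D3(BJ)/def2-SVP to M06-2X/6-31G(d)//B3LYP-D3(BJ)/def2-SVP the barrier, counted from the reactant at its lowest located minimum, rises by 5.8 kcal/mol; both barriers are in electronic energy in the gas phase. For the second single point, from B3LYP-D3(BJ)/def2-SVP to ωB97X-D/6-311+G(d,p)//B3LYP-D3(BJ)/def2-SVP the barrier, counted from the reactant at its lowest located minimum, rises by 1.8 kcal/mol; both barriers are in electronic energy in the gas phase.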